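`C[C:8](C)([C:6]#N)[CH:9](O)[OH:7]`

Which bonds have to be made and broken among O7, C6, C8 and C9 in this reaction: `C[C:8](C)([C:6]#N)[CH:9](O)[OH:7]>>C[C:8](C)=[CH:9]O.N#[C:6][OH:7]`?

The steps classed with this one are steps that start from one molecule, taken from two public data sets and computed anew; they share one pattern of bonds with it: a carbon-oxygen bond forms, a carbon-carbon bond breaks, a carbon-oxygen bond breaks and a carbon-carbon single bond becomes a double bond. Membership goes by the changing bonds and by which of them share an atom, not by what else the molecule bears; the largest member has 10 non-hydrogen atoms.

What does the starting molecule carry at these atoms? The reactant `C[C:8](C)([C:6]#N)[CH:9](O)[OH:7]` is a geminal diol. C9 bears two hydroxyl groups, one of them through O7, and one hydrogen. Its neighbour C8 is a quaternary carbon: it bears two methyl groups, the cyano group through C6, and C9.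

Which bonds change? O7 and C6 stand on neighbouring carbons in the reactant, and O7-C6 forms. C8-C6 breaks and C9-O7 breaks in the same step. C8-C9, a single bond in the reactant, rises to a double bond.

What shape do the reacting atoms take at the saddle point? O7, C6, C8 and C9 form a ring of four atoms there.

What comes out? Two molecules leave the step. One is the enol `C[C:8](C)=[CH:9]O`, whose new feature is the double bond between its two reacting carbons; C8 now bears the two methyl groups and C9 one hydroxyl group and one hydrogen. The other is `N#[C:6][OH:7]`, in which the cyano carbon C6 now bears the hydroxyl group of O7.

Barriers from the minimum at the reactant end of the path, in electronic energy, in the gas phase, on geometries optimised at B3LYP-D3(BJ)/def2-SVP.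

Between M06-2X/def2-TZVP and ωB97M-V/def2-TZVP this step's barrier moves by -3.1 kcal/mol: from 82.6 kcal/mol to 79.5 kcal/mol. Eight of ten of the 343 steps of its class computed alike show a move between -3.1 kcal/mol and -0.5 kcal/mol, with a median of -2.2 kcal/mol: this step lies at the lower edge of that span. Take the barrier at M06-2X/def2-TZVP of a next step computed alike and add the median of its class; the barrier at ωB97M-V/def2-TZVP should lie within 1.7 kcal/mol of that: the sum lay that near in eight of ten or more of the steps counted. Taken as it is, this step's barrier at M06-2X/def2-TZVP misses the one at ωB97M-V/def2-TZVP by 3.1 kcal/mol; with the median added it reads 80.4 kcal/mol and misses by 0.9 kcal/mol: within the allowance. The 343 steps counted include this step.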